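Which new carbon-carbon bond is the shorter at the transition state?

The reaction as drawn is `[n:4]1[c:6](C)[n:2][n:7][c:9](-c2ccc(cc2)C(=O)NCCCCN(c2nc(N)nc(n2)N)CCCN)[n:8]1.CO[CH:10]=[CH2:11]>>C(CN(CCCN)c1nc(nc(n1)N)N)CCNC(c1ccc([C@@:9]23[CH2:11][C@@H:10]([C@:6](C)([N:2]=[N:7]3)[N:4]=[N:8]2)OC)cc1)=O`. The drawing shows a cycloaddition of an alkene to a tetrazine, as far as the bicycle that still holds nitrogen.

Which bonds have to form? C9-C11 forms, and C6-C10 forms. Which groups sit on those atoms? On the ring of the substrate, C9 bears the aryl group with the amide chain, and C6 bears a methyl group. On the methyl vinyl ether, C10 bears the methoxy group and C11 is the methylene end.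

Which other bonds change in the same step? C11-C10 falls to a single bond. N4-N8 and N7-N2 rise to double bonds. N8-C9, C9-N7, C6-N4 and C6-N2 drop to single bonds. A neural network potential named OrbMol v2 produced coordinates and energies. The potential imitates ωB97M-V with def2-TZVPD. Energies and geometries both include a correction from a small network taught on like steps at the potential's target DFT level.

Now the transition state. In what follows, bond orders (Wiberg) and charges come from GFN2-xTB. Does the bond at the aryl-bearing carbon or the bond at the methyl-bearing carbon have the shorter distance there? Of the new bonds, C6-C10 at the saddle point, 2.20 Å, is longer than C9-C11, 2.01 Å. The same structure has a C9-C11 bond order of 0.40 in the transition structure and a C6-C10 bond order of 0.26.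

What about the bonds that lose order there? In the ether part, the calculation gives a C11-C10 bond order of 1.44. At C9, the ring has an N8-C9 bond order of 1.18 and a C9-N7 bond order of 1.19. At C6, it has a C6-N4 bond order of 1.24 and a C6-N2 bond order of 1.24. Between the nitrogen atoms stand an N4-N8 bond order of 1.56 and an N7-N2 bond order of 1.54.

Which partner gives up charge? In the calculation, the methyl vinyl ether has given up electron density at the transition state, and the substrate has taken up electron density at the transition state.

How high is the barrier? For the energies, gas-phase electronic energy is meant, measured from the complex of the two partners. The step has a 22.9 kcal/mol barrier. One arrangement and conformer of the partners was followed, and a lower one is not ruled out.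

And where does the product lie? The bicycle that holds nitrogen comes with an energy of reaction of -9.3 kcal/mol between the two end minima.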